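The step as drawn is `C[C:9]#[N+:2][S-:1].C[C:8](C)=[N:6]C1CC1>>C[C:9]1=[N:2][S:1][C:8](C)(C)[N:6]1C1CC1`, and I start with the groups: one methyl group on C9, two methyl groups on C8, a cyclopropyl ring on N6. S1 has N2 as its sole neighbour. Partner A is `C[C:9]#[N+:2][S-:1]`, which bears S1, N2 and C9, and partner B is `C[C:8](C)=[N:6]C1CC1`, which bears N6 and C8. As drawn, from left to right, this step is a 1,3-dipolar cycloaddition of a nitrile sulfide to an imine.

For anyone planning to make this ring, the bookkeeping is simple. Two bonds form, C9-N6 and S1-C8. C9-N2 is drawn triple on the left and double on the right, and N6-C8 drops to a single bond. The product is a five-membered ring. What the drawing leaves open is how the two partners meet. How far apart are the reacting atoms at the saddle point, and how much of each bond change has happened there?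

The optimised structure has 2.02 Å for C9-N6 and 2.93 Å for S1-C8 at the transition state. For comparison, the finished ring has a C9-N6 distance of 1.40 Å at the product end of the path and an S1-C8 distance of 1.87 Å. To put the bonds on a scale: by bond order is meant the Wiberg bond order in the IAO basis, by charge the IAO charge, at B3LYP-D3(BJ)/def2-SVP. C9-N6 stands at 30% of its change in bond order at the transition state, and S1-C8 stands at 17% of its change in bond order. The two old multiple bonds appear in the same structure, with C9-N2 with a bond order of 2.20 and N6-C8 with a bond order of 1.65. Where does that place the saddle point between reactant and product? In the calculation, this is an early transition state.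

Which partner gives electrons on the way there? Partner B has given up 0.12 e of charge at the transition state, and partner A has taken up 0.12 e of charge at the transition state.

Now for the energies, which are what a synthetic chemist cares about. Unless the sentence names something else, read every energy as electronic energy at ωB97M-V/def2-TZVP on geometries from B3LYP-D3(BJ)/def2-SVP in the gas phase and every barrier as measured from the complex of the two partners. What does it cost to bend each partner into shape? The electronic distortion energy of partner A at B3LYP-D3(BJ)/def2-SVP in the gas phase, 16.1 kcal/mol, is larger than that of partner B, 4.9 kcal/mol. Next comes an electronic interaction energy of -20.7 kcal/mol between the two distorted partners at the transition state at B3LYP-D3(BJ)/def2-SVP in the gas phase.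

How high is the climb for the whole step? The calculation gives a barrier of 12.0 kcal/mol above the complex of the two partners, in electronic energy at ωB97M-V/def2-TZVP//B3LYP-D3(BJ)/def2-SVP in the gas phase.

And where does the step end? The path closes with a reaction energy of -37.4 kcal/mol between the minima at the two ends of the path, in electronic energy at ωB97M-V/def2-TZVP//B3LYP-D3(BJ)/def2-SVP in the gas phase.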